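Notes to self on one cycloaddition step. Read the drawn structures before anything else. The diene `[CH2:3]=[CH:6][C:7](=[CH2:9])CC` carries an ethyl group on C7, one of its two inner carbons; C6 is the other inner carbon, and the two ends, C3 and C9, are plain methylene ends. The alkene `N#C/[CH:2]=[CH:1]/Cl` has a cyano group on C2 and a chlorine on C1, drawn trans across the double bond. With labels, the whole step is `CC[C:7]([CH:6]=[CH2:3])=[CH2:9].N#C/[CH:2]=[CH:1]/Cl>>CC[C:7]1=[CH:6][CH2:3][C@@H:2](C#N)[C@H:1](Cl)[CH2:9]1`.

What has to happen follows from the drawing. C3-C2 forms and C9-C1 forms, so the cyano-bearing carbon joins the methylene end next to C6, and the chlorine-bearing carbon joins the methylene end next to the ethyl-bearing C7. C6-C7 rises to a double bond. C3-C6 drops to a single bond, C7-C9 drops to a single bond, and C2-C1 drops to a single bond. The product `CCC1=CC[C@@H](C#N)[C@H](Cl)C1` is a cyclohexene with the ethyl group on its double bond and with cyano and chlorine on neighbouring ring carbons. At the saddle point the reacting atoms form a ring of six atoms, and the approach is the exo one.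

The saddle point and the minima on both sides were optimised once; every other level is a single point on those geometries. Convention for everything below: the level is B3LYP-D3(BJ)/def2-SVP in the gas phase and the energies are given in electronic energy, unless something else is named; a barrier is counted from the separated molecules.

Questions I want answered here. How high is the barrier? How much does that number depend on the level named beside it? Which way does the shift go?

Shift before absolute values. For this saddle point, going from B3LYP-D3(BJ)/def2-SVP to ωB97X-D/6-311+G(d,p)//B3LYP-D3(BJ)/def2-SVP, in electronic energy in the gas phase, raises the barrier, counted from the separated molecules, by 5.7 kcal/mol.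

Now the barriers themselves, one level after another: the barrier in electronic energy above the separated molecules in the gas phase, always with the saddle point and the minima on both sides as optimised at B3LYP-D3(BJ)/def2-SVP, comes to 12.3 kcal/mol at B3LYP-D3(BJ)/def2-SVP, 13.3 kcal/mol at PBE0-D3(BJ)/def2-TZVP and 18.0 kcal/mol at ωB97X-D/6-311+G(d,p).

Reaction energies get their own paragraph. At the geometry's own level the step has a reaction energy in electronic energy between the separate, relaxed molecules of the two sides at B3LYP-D3(BJ)/def2-SVP in the gas phase that comes to -49.1 kcal/mol. The next level in the list yields a reaction energy in electronic energy between the separate, relaxed molecules of the two sides at PBE0-D3(BJ)/def2-TZVP//B3LYP-D3(BJ)/def2-SVP in the gas phase that comes to -52.6 kcal/mol. The remaining single point comes with a reaction energy in electronic energy between the separate, relaxed molecules of the two sides at ωB97X-D/6-311+G(d,p)//B3LYP-D3(BJ)/def2-SVP in the gas phase that comes to -52.0 kcal/mol.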